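Start with the drawing: `CC(=O)[CH:3]=[N+:4]=[N-:8].COC[C:2](C)=[S:7]>>COC[C@@:2]1(C)[N:8]=[N:4][C@@H:3](C(C)=O)[S:7]1`. In the diazo compound `CC(=O)[CH:3]=[N+:4]=[N-:8]`, C3 carries one hydrogen and an acetyl group, so a ketone carbonyl sits directly beside the diazo carbon. From C3 the chain runs on through N4, which bears the formal plus charge, to N8, which bears the formal minus charge and has nothing else attached. In the thiocarbonyl compound `COC[C:2](C)=[S:7]`, C2 is double-bonded to S7 and carries a methyl group and a methoxymethyl group. The ether oxygen of that second group stands one carbon away from C2. C2 and S7 carry no hydrogen.

The step drawn here, read from left to right, is a 1,3-dipolar cycloaddition of a diazo compound to a thiocarbonyl group.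

On the right of the arrow stands `COC[C@@:2]1(C)[N:8]=[N:4][C@@H:3](C(C)=O)[S:7]1`, a single neutral molecule with a ring of five atoms: C2, N8, N4, C3 and S7. Every atom of both starting molecules is still there, and nothing leaves. Two bonds form. C3-S7 joins the diazo carbon to the sulfur, and N8-C2 joins the end nitrogen to the thiocarbonyl carbon. C3-N4 drops to a single bond, and S7-C2 drops to a single bond. Between N4 and N8 the drawing has a double bond on both sides of the arrow, and in the product that pair of nitrogens forms one side of the ring. The formal charges on N4 and N8 are gone from the product.

Now look at what the ring carbons carry. C2 keeps its methyl and methoxymethyl groups and has S7 and N8 as ring neighbours, which gives it four single bonds. C3 keeps its hydrogen and its acetyl group and has S7 and N4 as ring neighbours. The sulfur therefore stands between the two substituted carbons, and the two nitrogens link those carbons on the other side. Both ring carbons are stereocentres as drawn. At the saddle point the reacting atoms form a ring of five atoms, and the carbonyl group on C3 is s-trans: its oxygen stands on the side of its bond to C3 away from the double bond C3-N4.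

Energies are electronic, at B3LYP-D3(BJ)/def2-SVP in the gas phase, counted from the complex of the two partners; how far a bond has come means the share made of its change in Wiberg bond order between the path's two ends. This step's barrier is 11.1 kcal/mol and its reaction energy -15.6 kcal/mol. The saddle point in numbers: C3-S7 2.46 Å (bond order 0.34) and N8-C2 2.14 Å (bond order 0.36). On the mean the two forming bonds have come 35% of their way at the saddle point; the 64 steps of its class computed alike show a median of 32%, eight of ten between 27% and 37%: this step lies inside that span. Up to a reaction energy of -21.1 kcal/mol, their median, these steps make up the more downhill half, with saddle points at a median of 28%; the other half at 36%: in this class the bonds have come less far at the saddle points of the more downhill steps; this step is of the less downhill half. Three classes, computed alike and ordered by their median reaction energies, each with that median and, behind it, the median of how far the bonds have come at its saddle points: 40 steps of the kind an addition of a singlet carbene to an alkene (cyclopropanation): -47.4 kcal/mol, 34%; this step's own class, 64 steps: -21.1 kcal/mol, 32%; 46 steps of the kind a five-centre loss of nitrous acid from a nitroalkane: +17.8 kcal/mol, 61%. Eight of ten or more of the steps of this step's class keep within 5 points of its median; allow for as much on a next step of the class; less far the more downhill that next step is. This step's reaction energy is better taken from ωB97M-V/def2-TZVP, which on the same geometries gives -23.7 kcal/mol. At ωB97M-V/def2-TZVP the median reaction energy for this step's class would be about -29 kcal/mol in place of -21.1 kcal/mol.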